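`C[C:8]1=[C:5](c2ccccc2Cl)[CH2:2][S:4](=O)(=O)[CH2:6]1>>C[C:8]([C:5](c1ccccc1Cl)=[CH2:2])=[CH2:6].O=[S:4]=O`

`C[C:8]1=[C:5](F)[CH2:2][S:4](=O)(=O)[CH2:6]1>>C[C:8]([C:5](F)=[CH2:2])=[CH2:6].O=[S:4]=O`

The two reactions shown share their class: either one, taken from left to right as drawn, is a cheletropic loss of sulfur dioxide from a 3-sulfolene to a diene.

Same in both: the left-hand side is one molecule, a five-membered ring carrying a methyl group and one further group. The ring runs C2, S4, C6, C8, C5 and back to C2. S4 carries two oxygens, C5 and C8 share the ring's double bond, and the methyl group sits on C8. The right-hand side is two molecules: sulfur dioxide, made of S4 and its two oxygens, and an open-chain diene, with the four ring carbons as the chain C2, C5, C8, C6 and methylene ends at C2 and C6.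

Between the two sides, C2-S4 breaks and C6-S4 breaks. C2-C5 rises to a double bond, C8-C6 rises to a double bond, and C5-C8 drops to a single bond.

The one change from member to member is the group on C5: a 2-chlorophenyl group in the 2-chlorophenyl member, a fluorine atom in the fluoro member. It sits on C5 on each side, and C5 is itself an atom whose bonds change. C5 is also next to C2, one end of the broken C2-S4 bond. In the 2-chlorophenyl member, a phenyl ring carbon is bonded to C5, and the chlorine sits on the adjacent carbon of that ring. In the fluoro member, the fluorine itself is bonded to C5.

Right-hand side less left-hand side, taken between the separate, relaxed molecules of the two sides: that is either member's reaction energy; what is compared throughout is the electronic reaction energy at B3LYP-D3(BJ)/def2-SVP; in the solvent model no structure is relaxed again: reactants and products stand as optimised in the gas phase; two reaction energies within 1.0 kcal/mol of each other are too close to call; otherwise the more negative one is named as the lower. The reaction energies in the gas phase are 11.0 kcal/mol (the 2-chlorophenyl member) and 5.1 kcal/mol (the fluoro member): a difference of 5.9 kcal/mol, and the fluoro member lies lower. For the reaction energy in a conductor-like polarizable continuum model of toluene the calculation returns 12.8 kcal/mol for the 2-chlorophenyl member and 6.8 kcal/mol for the fluoro member: the fluoro member is lower in reaction energy by 6.0 kcal/mol. Subtracting the 2-chlorophenyl member's reaction energy from the fluoro member's gives the energy of a formal exchange: the fluoro member's reaction forwards, the 2-chlorophenyl member's backwards. The shifts from the gas phase to the conductor-like model of toluene are +1.8 kcal/mol (the 2-chlorophenyl member) and +1.7 kcal/mol (the fluoro member); that takes the difference from -5.9 kcal/mol to -6.0 kcal/mol: a change of 0.1 kcal/mol. Within the class (365 counted pairs from 285 reactions), by size, reaction energies shift by 1.7 kcal/mol in the median and differences change by 0.2 kcal/mol; eight in ten differences change by no more than 0.5 kcal/mol; 269 pairs can be ranked in the gas phase, and in the conductor-like model of toluene the ranking is unchanged in 262, reversed in none and lost, as too close, in 7; this pair is part of that count. Given a further pair from this class, carry the difference in the gas phase over unchanged; eight times out of ten the difference in the conductor-like model of toluene lies within 0.5 kcal/mol of that; of the 269 ranked pairs the ranking survives in 262; one reaction energy alone shifts by 1.7 kcal/mol in the median, at least double the 0.2 kcal/mol of a difference; whether the continuum model is right in itself, these counts do not say. The rule, applied to this pair, misses by 0.1 kcal/mol, within the 0.5 kcal/mol allowed; the fluoro member stays the lower member, in the gas phase and in the conductor-like model of toluene.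

How often such an estimate holds was counted on some computed cases of the class; for further cases it may hold less often.

With the geometries unchanged, a better level, ωB97M-V/def2-TZVP, gives gas-phase reaction energies of +20.0 kcal/mol for the 2-chlorophenyl member and +15.1 kcal/mol for the fluoro member.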